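Start at the reactant end of the path, where every bond still stands as drawn on the left of this scheme: `CN(C)C(=O)[C@@H:1]1[CH2:7][CH2:5][C:2]1=O>>CN(C)C(=O)[CH:1]=[C:2]=O.[CH2:7]=[CH2:5]`. The step drawn here, read from left to right, is a [2+2] cycloreversion of a cyclobutanone to a ketene and an alkene.

On the left is one molecule built around a four-membered carbon ring. Walk round that ring and you meet C1, C7, C5 and C2, and then C1 again. C2 is the ring ketone carbon: it is double-bonded to its oxygen and carries no hydrogen. C7 and C5 are plain methylene carbons with two hydrogens each, and they are bonded to one another. C1 is the one ring carbon with a substituent. It carries one hydrogen and a dimethylamide group, attached through the amide carbonyl carbon, and the amide nitrogen bears two methyl groups. C1 is a stereocentre as drawn. It is bonded directly to the ketone carbon C2, so the ring ketone carbon and the amide carbonyl carbon are both attached to C1.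

On the right are two molecules. One is ethene, made from C7 and C5 with their hydrogens. The other is the ketene, in which C1 is double-bonded to C2 and C2 is double-bonded to the oxygen it began with. The dimethylamide group and the hydrogen both stay on C1, which has ceased to be a stereocentre.

Now the bookkeeping, done the way I do it on any scheme. Two bonds break: C1-C7 and C5-C2. They lie on opposite sides of the ring, so the ring comes apart into two fragments of two ring carbons each. The C1-C2 bond rises to a double bond. The C7-C5 bond rises to a double bond. The two breaking bonds differ as drawn: C1-C7 joins a methylene carbon to the carbon bearing the dimethylamide group, and C5-C2 joins a methylene carbon to the ketone carbon. The amide nitrogen and its two methyl groups are untouched by the bond changes, and so is the ketone oxygen's link to C2, which stays double as drawn.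

A bond's progress is the share made of its change in Wiberg bond order from end to end of the path; the energies, electronic, in the gas phase, at B3LYP-D3(BJ)/def2-SVP, count from the minimum at the reactant end of the path. This step's barrier is 50.8 kcal/mol and its reaction energy +24.3 kcal/mol. The saddle point in numbers: C1-C7 2.52 Å (bond order 0.32) and C5-C2 1.66 Å (bond order 0.71). There the two breaking bonds have come 48% of their way on the mean; in its class, 32 steps computed alike, the median is 52% and eight of ten lie between 49% and 56%: this step lies at the lower edge of that span. Halved at the median of their reaction energies, +22.7 kcal/mol, these steps show a median of 51% at the saddle points of the less uphill half and of 52% in the other half: in this class the two halves do not part clearly; this step is of the more uphill half. Taken class by class, 87 classes computed alike: the classes' saddle points lie at a median of 27% in the third with the most downhill median reaction energies (-107.9 kcal/mol to -31.5 kcal/mol), 39% in the middle third, 51% in the third at the uphill end (-9.5 kcal/mol to +39.7 kcal/mol); this step's class, at +22.7 kcal/mol, belongs to the last third; for related steps textbooks know this direction, the more downhill the earlier the saddle point, as the Hammond postulate. Over the steps of this step's class the bond in C1-C7's place is the further along at the saddle point in 97 of every 100, the one in C5-C2's place in 0; in 3 the two are level or no call can be made; in this step C1-C7 is the further along.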